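`CC/[CH:5]=[CH:4]\[O:9][CH2:2][CH:7]=[CH2:6]`

A: Both reactions keep one frame. O9 carries an allyl chain on one side, running C2, C7, C6, and a vinyl unit on the other, running C4, C5. The six atoms C5, C4, O9, C2, C7 and C6 are the reacting atoms, and they form a ring at the transition state. C5-C6 forms and O9-C2 breaks in the same step. C4-O9 rises to a double bond, C2-C7 rises to a double bond, C5-C4 drops to a single bond and C7-C6 drops to a single bond. The product is an aldehyde at C4 with the allyl chain now on C5.

B: What differs between the two?

A: The group on C5: ethyl in `CC/[CH:5]=[CH:4]\[O:9][CH2:2][CH:7]=[CH2:6]`, cyano in `N#C/[CH:5]=[CH:4]\[O:9][CH2:2][CH:7]=[CH2:6]`. C5 gains a bond in this step. The group therefore stands directly on a reacting atom, at one end of the new bond.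

B: Then three questions. What does the change of group do to the barrier? What happens at the new bond on C5, and at the bond that breaks? Do the charges on the carbons of the new bond differ?

A: Start with the energy. Here barriers are counted from the reactant at its lowest located minimum; unless something else is named they are given in electronic energy, in the gas phase, at ωB97M-V/def2-TZVP//B3LYP-D3(BJ)/def2-SVP. In the calculation, from the ethyl member to the cyano member the barrier in electronic energy above the reactant at its lowest located minimum at ωB97M-V/def2-TZVP//B3LYP-D3(BJ)/def2-SVP in the gas phase goes up by 1.4 kcal/mol, from 31.0 kcal/mol to 32.4 kcal/mol.

B: Now the transition states. The group stands on C5. The next bond to ask about is C5-C6. How long is it in each member?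

A: One convention comes in here: the bond orders are of Wiberg's kind, in the IAO basis and the charges are IAO charges, at B3LYP-D3(BJ)/def2-SVP. The optimised structures have C5-C6 measuring 2.39 Å at the transition state of the ethyl member and C5-C6 measuring 2.42 Å at the transition state of the cyano member.

B: And the bond that breaks?

A: Computed, O9-C2 at the transition state of the ethyl member, 1.93 Å, is shorter than that bond at the transition state of the cyano member, 2.02 Å.

B: Which of the two bonds has come further within each member?

A: In the ethyl case, O9-C2 is further along than C5-C6 at the transition state of the ethyl member. Likewise, O9-C2 is further along than C5-C6 at the transition state of the cyano member.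

B: Where does the saddle point sit between the two ends of the path?

A: On that, the transition state is central in both members.

B: What about the carbons of the new bond?

A: Take C5, the carbon bearing the group: the charge on C5 at the transition state of the ethyl member, -0.15 e, is more positive than that at the transition state of the cyano member, -0.24 e. At its partner, the charge on C6 at the transition state of the cyano member, -0.20 e, is more positive than that at the transition state of the ethyl member, -0.23 e. On the bond that breaks, the two members are about the same in the charge on O9 and the charge on C2, all at the transition state.

B: Where does each step end?

A: At the product, the reaction energy in electronic energy between the separate, relaxed molecules of the two sides at ωB97M-V/def2-TZVP//B3LYP-D3(BJ)/def2-SVP in the gas phase for the cyano member, -13.0 kcal/mol, is higher than that for the ethyl member, -19.0 kcal/mol.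

B: And the barrier with the method that optimised the geometries?

A: Side by side, the barrier in electronic energy above the reactant at its lowest located minimum at B3LYP-D3(BJ)/def2-SVP in the gas phase for the cyano member, 27.5 kcal/mol, is higher than that for the ethyl member, 25.9 kcal/mol.

B: Does the O9-C2 distance at the transition state go with the barrier in this pair?

A: In this pair the lower barrier in electronic energy above the reactant at its lowest located minimum at ωB97M-V/def2-TZVP//B3LYP-D3(BJ)/def2-SVP in the gas phase goes with the shorter O9-C2 distance at the transition state.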